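`FC(F)(F)[C:9]([CH:5]=[CH2:3])=[CH2:6].Brc1ccc(C[CH:2]=[O:1])cc1`

Look first at what sits on the reacting atoms. C9 carries the trifluoromethyl group and is doubly bonded to the methylene end C6, and its other neighbour C5 is doubly bonded to the methylene end C3. In the second molecule, C2 is an aldehyde carbon, doubly bonded to O1, and a methylene group links it to a bromophenyl ring.

Here is the step as drawn: `FC(F)(F)[C:9]([CH:5]=[CH2:3])=[CH2:6].Brc1ccc(C[CH:2]=[O:1])cc1>>FC(F)(F)[C:9]1=[CH:5][CH2:3][C@H:2](Cc2ccc(Br)cc2)[O:1][CH2:6]1`

As drawn, from left to right, this step is a hetero-Diels-Alder reaction of a diene with a heterodienophile.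

What has to change? The new bonds C3-C2 and C6-O1 form, and the reacting atoms make a ring of six atoms in an exo transition state. C2-O1 drops to a single bond, as do C3-C5 and C9-C6, while C5-C9 rises to a double bond.

How high should the climb be? The forecaster reasoned that the trifluoromethyl group would pull electron density out of the diene and weaken its donation into the carbonyl. The forecaster judged the aldehyde a sluggish partner with no catalyst to polarize it. For the overall energy, the forecaster reasoned that trading two pi bonds for two sigma bonds would be downhill. It thought that losing the strong carbonyl pi bond would leave the step less exothermic than an all-carbon cycloaddition.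

What follows is electronic energy at ωB97M-V/def2-TZVP on geometries from B3LYP-D3(BJ)/def2-SVP in the gas phase, with each barrier counted from the separated molecules, wherever nothing else is named.

The calculation gives a barrier of 22.6 kcal/mol at ωB97M-V/def2-TZVP//B3LYP-D3(BJ)/def2-SVP in the gas phase, in electronic energy, above the separated molecules. The blind forecast of 29.0 kcal/mol for the barrier in electronic energy above the separated molecules at ωB97M-V/def2-TZVP//B3LYP-D3(BJ)/def2-SVP in the gas phase was 6.4 kcal/mol too high.

Now change the kind of energy, one term at a time. Next comes a barrier of 24.7 kcal/mol at ωB97M-V/def2-TZVP//B3LYP-D3(BJ)/def2-SVP in the gas phase, in electronic energy with zero-point energy, above the separated molecules. Enthalpy brings a barrier of 23.9 kcal/mol at ωB97M-V/def2-TZVP//B3LYP-D3(BJ)/def2-SVP in the gas phase, in enthalpy, above the separated molecules.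

What is the free energy of activation? It is the gap in free energy between the saddle point and the starting molecules, the quantity that enters a rate. Here you find a barrier of 38.0 kcal/mol at ωB97M-V/def2-TZVP//B3LYP-D3(BJ)/def2-SVP in the gas phase, in free energy (harmonic, 1 atm), above the separated molecules. Treating the low modes differently brings a barrier of 39.5 kcal/mol at ωB97M-V/def2-TZVP//B3LYP-D3(BJ)/def2-SVP in the gas phase, in free energy (low modes after Grimme, 1 atm), above the separated molecules. With the other standard state, the harmonic treatment gives you a barrier of 36.1 kcal/mol at ωB97M-V/def2-TZVP//B3LYP-D3(BJ)/def2-SVP in the gas phase, in free energy (harmonic, 1 M), above the separated molecules. The same standard state with the Grimme treatment yields a barrier of 37.6 kcal/mol at ωB97M-V/def2-TZVP//B3LYP-D3(BJ)/def2-SVP in the gas phase, in free energy (low modes after Grimme, 1 M), above the separated molecules.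

What about the level of theory? Level after level on the same structures (the saddle point and the minima on both sides, from B3LYP-D3(BJ)/def2-SVP), the barrier in electronic energy above the separated molecules in the gas phase reads 16.9 kcal/mol at B3LYP-D3(BJ)/def2-SVP, 19.5 kcal/mol at M06-2X/6-31G(d), 20.3 kcal/mol at ωB97X-D/def2-SVP, 23.4 kcal/mol at ωB97X-D/def2-TZVP and 22.6 kcal/mol at ωB97M-V/def2-TZVP. Measured against the geometry's own level, going from B3LYP-D3(BJ)/def2-SVP to M06-2X/6-31G(d)//B3LYP-D3(BJ)/def2-SVP, in electronic energy in the gas phase, raises the barrier, counted from the separated molecules, by 2.6 kcal/mol. Now the double-zeta range-separated functional: going from B3LYP-D3(BJ)/def2-SVP to ωB97X-D/def2-SVP//B3LYP-D3(BJ)/def2-SVP, in electronic energy in the gas phase, raises the barrier, counted from the separated molecules, by 3.4 kcal/mol. With the triple-zeta basis, going from B3LYP-D3(BJ)/def2-SVP to ωB97X-D/def2-TZVP//B3LYP-D3(BJ)/def2-SVP, in electronic energy in the gas phase, raises the barrier, counted from the separated molecules, by 6.5 kcal/mol.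

Solvent models come last. The barrier, counted from the separated molecules, rises by 2.4 kcal/mol on the way from the gas phase into a conductor-like polarizable continuum model of acetonitrile, at B3LYP-D3(BJ)/def2-SVP, in electronic energy, and the barrier, counted from the separated molecules, rises by 1.7 kcal/mol on the way from the gas phase into the SMD (solvation model based on density) continuum model of acetonitrile, at B3LYP-D3(BJ)/def2-SVP, in electronic energy. The barrier, counted from the separated molecules, rises by 1.3 kcal/mol on the way from the gas phase into a conductor-like polarizable continuum model of toluene, at B3LYP-D3(BJ)/def2-SVP, in electronic energy, and the barrier, counted from the separated molecules, rises by 1.1 kcal/mol on the way from the gas phase into the SMD (solvation model based on density) continuum model of toluene, at B3LYP-D3(BJ)/def2-SVP, in electronic energy.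

Where does the step lead? The path ends with a -24.0 kcal/mol reaction energy at ωB97M-V/def2-TZVP//B3LYP-D3(BJ)/def2-SVP in the gas phase, in electronic energy, between the minima at the two ends of the path. The geometry's own level gives a -21.6 kcal/mol reaction energy at B3LYP-D3(BJ)/def2-SVP in the gas phase, in electronic energy, between the minima at the two ends of the path. The calculation also reports a -31.4 kcal/mol reaction energy at ωB97M-V/def2-TZVP//B3LYP-D3(BJ)/def2-SVP in the gas phase, in electronic energy, between the separate, relaxed molecules of the two sides. The blind forecast of -16.0 kcal/mol for the reaction energy in electronic energy between the separate, relaxed molecules of the two sides at ωB97M-V/def2-TZVP//B3LYP-D3(BJ)/def2-SVP in the gas phase was 15.4 kcal/mol too high.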